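`COC[C@@H:9]1[CH:3]=[CH:6][CH2:5][O:1][S@:4]1=O>>COC/[CH:9]=[CH:3]/[CH:6]=[CH2:5].O=[S:4]=[O:1]`

`O=[S@:4]1[O:1][CH2:5][CH:6]=[CH:3][C@@H:9]1c1ccc(F)cc1>>O=[S:4]=[O:1].Fc1ccc(/[CH:9]=[CH:3]/[CH:6]=[CH2:5])cc1`

The two reactions shown share their class: either one, taken from left to right as drawn, is a retro-hetero-Diels-Alder loss of sulfur dioxide from a sultine to a diene.

One change separates the two: C9 of the methoxymethyl member bears a methoxymethyl group, and C9 of the 4-fluorophenyl member bears a 4-fluorophenyl group. Left-hand side, in each member: one molecule, a six-membered ring running S4, O1, C5, C6, C3, C9 and back to S4, with a double bond between C3 and C6 and a second oxygen doubly bonded to S4. Right-hand side, in each member: two molecules, the diene with its chain C9, C3, C6, C5, and sulfur dioxide, which holds S4 and O1. The bond changes are the same in both members. C9-S4 and C5-O1 are gone, so the ring is open. C9-C3, C6-C5 and O1-S4 each rise to a double bond, and C3-C6 drops to a single bond. No new pair of atoms becomes bonded: every bond of the right-hand side joins atoms already bonded on the left. The varied group sits on C9 on both sides, directly on an atom whose bonds change. On the left, C9 is the ring carbon bonded to S4; on the right, it is the diene end doubly bonded to C3. The methoxymethyl group is attached through its methylene carbon, the 4-fluorophenyl group through a ring carbon.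

Reaction energies are ranked with their signs, the more negative being the lower, and not ranked at 1.0 kcal/mol or less apart; neither the kind of energy nor the level changes: each number is an electronic reaction energy at B3LYP-D3(BJ)/def2-SVP; structures are not part of the comparison: reactants and products are the gas-phase ones in both media; a reaction energy is, for both members, the difference between the separate, relaxed molecules of the two sides, left-hand side subtracted from right-hand side.

The reaction energies in the gas phase are 15.2 kcal/mol (the methoxymethyl member) and 11.6 kcal/mol (the 4-fluorophenyl member); the two differ by 3.6 kcal/mol, with the 4-fluorophenyl member the lower.

The methoxymethyl member's reaction energy in a conductor-like polarizable continuum model of toluene amounts to 15.3 kcal/mol, the 4-fluorophenyl member's to 11.6 kcal/mol, so that the 4-fluorophenyl member lies 3.7 kcal/mol lower.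

On paper, the 4-fluorophenyl member's reaction forwards and the methoxymethyl member's backwards add up to an exchange, whose energy is the 4-fluorophenyl member's reaction energy less the methoxymethyl member's.

On going from the gas phase to the conductor-like model of toluene the reaction energy of the methoxymethyl member shifts by +0.1 kcal/mol, the one of the 4-fluorophenyl member by 0.0 kcal/mol; the difference between the two changes by 0.1 kcal/mol, from -3.6 kcal/mol to -3.7 kcal/mol.

From 221 reactions of this class 240 pairs were formed and counted: the median shift of a reaction energy is 0.3 kcal/mol in size, the median change of a difference 0.2 kcal/mol; eight in ten differences change by 0.4 kcal/mol or less; 132 pairs can be ranked in the gas phase, and in the conductor-like model of toluene the ranking is unchanged in 125, reversed in none and lost, as too close, in 7; this pair is part of that count.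

In the case of one more pair from this class, carry the difference in the gas phase over unchanged; eight times out of ten the difference in the conductor-like model of toluene lies within 0.4 kcal/mol of that; the ranking is kept in 125 of 132 ranked pairs; single reaction energies are shifted more, but less than twice as much: 0.3 kcal/mol against 0.2 kcal/mol in the median; the accuracy of the continuum model is not what these counts test.

This pair: a change of 0.1 kcal/mol in the difference, within the 0.4 kcal/mol that covers eight pairs in ten; the 4-fluorophenyl member stays the lower member, in the gas phase and in the conductor-like model of toluene.

How often such an estimate holds was counted on some computed cases of the class; for further cases it may hold less often.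

A basis as small as def2-SVP describes oxidised sulfur poorly. On the same geometries the more reliable ωB97M-V/def2-TZVP gives gas-phase reaction energies of +8.7 kcal/mol for the methoxymethyl member and +6.3 kcal/mol for the 4-fluorophenyl member.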